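We start with what stands on the board: `O=[N+]([O-])/[CH:9]=[CH:6]/[CH:3]=[CH2:5].c1coc(C[CH:1]=[O:7])c1>>O=[N+]([O-])[C@@H:9]1[CH:6]=[CH:3][CH2:5][O:7][C@@H:1]1Cc1ccco1`. The diene is `[CH2:5]=[CH:3]/[CH:6]=[CH:9]/[N+](=O)[O-]`, and the aldehyde is `[O:7]=[CH:1]Cc1ccco1`. C9 carries the nitro group, and C9 is a reacting atom: C9-C1 forms here. At the far terminus C5-O7 closes. C1 bears a methylene group with the furan ring on it. In the drawn product C6-C3 rises to a double bond, C9-C6 and C3-C5 drop to single bonds, and C1-O7 drops to a single bond. The new ring has six atoms. Now we rub out the nitro group and write a hydrogen on C9, and the diene becomes `C=CC=C`. The aldehyde stays as it is. We have one change, sitting directly on an atom that forms a new bond.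

What might one foresee from these drawings? The forecaster reasoned that electron flow from the diene into the carbonyl should carry this cycloaddition. The forecaster argued that the nitro group would pull density out of the diene, and mistakenly placed the loss above all at the terminus that must bond to C1 (a nitro group on C9 draws π density chiefly from C6 and the far terminus C5). It reasoned that this should weaken the donor-acceptor match and raise the barrier. The forecaster expected a further cost from the conjugation of the nitro group with the diene, which should be lost as C9 pyramidalizes. The forecaster concluded that the hydrogen member would have the lower barrier, and it guessed a definite size for the gap.

Energies are given in electronic energy at ωB97M-V/def2-TZVP//B3LYP-D3(BJ)/def2-SVP in the gas phase and a barrier is counted from the separated molecules, unless something else is named. The blind forecast that the hydrogen member would have the lower barrier does not hold: the barrier in electronic energy above the separated molecules at ωB97M-V/def2-TZVP//B3LYP-D3(BJ)/def2-SVP in the gas phase for the hydrogen member, 23.2 kcal/mol, is higher than that for the nitro member, 21.7 kcal/mol. On the size of the gap, the blind forecast of 4.0 kcal/mol for the gap by which the hydrogen member would lie below the other, both barriers taken in electronic energy above the separated molecules at ωB97M-V/def2-TZVP//B3LYP-D3(BJ)/def2-SVP in the gas phase, came out 5.5 kcal/mol too large. Stated as one difference, the barrier in electronic energy above the separated molecules at ωB97M-V/def2-TZVP//B3LYP-D3(BJ)/def2-SVP in the gas phase of the nitro member lies 1.5 kcal/mol below that of the hydrogen member.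

Let us go to the two transition states, both endo, with the reacting atoms in a ring of six. The bond orders are of Wiberg's kind, in the IAO basis, at B3LYP-D3(BJ)/def2-SVP. The group stands on C9. The bond to ask about now is C9-C1. The two members are about the same in the mean share of their change in bond order that the two forming bonds have made and the share of its change in bond order that C9-C1 has made, all at the transition state. Then we turn to the far terminus: C5-O7 has covered 36% of the way to its product bond order at the transition state of the hydrogen member, while C5-O7 has covered 41% of the way to its product bond order at the transition state of the nitro member. How evenly do the two new bonds change? The synchronicity at the transition state of the nitro member, 0.97, is larger than that at the transition state of the hydrogen member, 0.86. Where on the path do the saddle points sit? The transition state is central in both members. At the end of the step, the reaction energy in electronic energy between the separate, relaxed molecules of the two sides at ωB97M-V/def2-TZVP//B3LYP-D3(BJ)/def2-SVP in the gas phase for the hydrogen member, -29.4 kcal/mol, and that for the nitro member, -28.7 kcal/mol, are about the same. Finally, we look once again at the barriers: the barrier in electronic energy above the separated molecules at B3LYP-D3(BJ)/def2-SVP in the gas phase for the hydrogen member, 18.3 kcal/mol, is higher than that for the nitro member, 15.5 kcal/mol.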